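`CO[C:4]1=[C:8](COC(C)=O)[C@H:3]2CC[C@@H:1]1[C:5]2=[O:7]`

What does swapping the group on C8 change in the reaction `CO[C:4]1=[C:8](COC(C)=O)[C@H:3]2CC[C@@H:1]1[C:5]2=[O:7]>>CO[C:4]1=[CH:1]CC[CH:3]=[C:8]1COC(C)=O.[C-:5]#[O+:7]`? As drawn, this is the acetoxymethyl member; the formyl member starts from `CO[C:4]1=[C:8](C=O)[C@H:3]2CC[C@@H:1]1[C:5]2=[O:7]`, carries a formyl group on C8 in its place, and differs in nothing else. C5 leaves with O7 as carbon monoxide, and two bonds break: C3-C5 and C1-C5. The varied group sits on neither of these bonds. C8 is bonded to C3, one of the atoms that gives up its bond to C5, and C4 lies between C8 and C1.

Three questions stand open. How high is the barrier in each member? Does C3-C5, the bond beside the group, differ from one member to the other? What of C1-C5, on the other side of the bridge?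

For the energies, here the level is ωB97M-V/def2-TZVP//B3LYP-D3(BJ)/def2-SVP in the gas phase, energies are told in electronic energy and a barrier is measured from the reactant at its lowest located minimum, save where something else is named. For this one exchange on C8, from the formyl member to the acetoxymethyl member the barrier in electronic energy above the reactant at its lowest located minimum at ωB97M-V/def2-TZVP//B3LYP-D3(BJ)/def2-SVP in the gas phase goes down by 1.4 kcal/mol, from 36.8 kcal/mol to 35.4 kcal/mol.

Each member's transition state comes next, bond by bond, and the bond orders are of Wiberg's kind, in the IAO basis and the charges are IAO charges, at B3LYP-D3(BJ)/def2-SVP. C3 is the neighbour of C8, and its bond to C5 is the one to look at now. C3-C5 at the transition state of the acetoxymethyl member, 2.01 Å, is longer than that bond at the transition state of the formyl member, 1.94 Å. Then the other bond of C5: C1-C5 at the transition state of the formyl member, 2.37 Å, is longer than that bond at the transition state of the acetoxymethyl member, 2.15 Å. Inside the formyl member, C3-C5 at the transition state of the formyl member, 1.94 Å, is shorter than C1-C5, 2.37 Å, and C1-C5 is further along than C3-C5 at the transition state of the formyl member. Inside the acetoxymethyl member, C3-C5 at the transition state of the acetoxymethyl member, 2.01 Å, is shorter than C1-C5, 2.15 Å. As for the place of the saddle point on the path, the transition state is central in both members.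

Charge on the reacting carbons offers one contrast, at the atom bonded to C8: the charge on C3 at the transition state of the acetoxymethyl member, -0.09 e, is more negative than that at the transition state of the formyl member, -0.06 e. For the other two carbons, the two members are about the same in the charge on C1 and the charge on C5, all at the transition state.

The step ends with carbon monoxide and the diene `COC1=CCCC=C1COC(C)=O` in the acetoxymethyl member, and `COC1=CCCC=C1C=O` in the formyl member. Between the two sides of the step, the reaction energy in electronic energy between the separate, relaxed molecules of the two sides at ωB97M-V/def2-TZVP//B3LYP-D3(BJ)/def2-SVP in the gas phase for the formyl member, 7.5 kcal/mol, is higher than that for the acetoxymethyl member, 4.6 kcal/mol.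

Does the barrier go along with the C1-C5 distance at the transition state?

In this pair the lower barrier in electronic energy above the reactant at its lowest located minimum at ωB97M-V/def2-TZVP//B3LYP-D3(BJ)/def2-SVP in the gas phase goes with the shorter C1-C5 distance at the transition state.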